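In `COC(=O)OC[CH:3]=[O+:1][BH3-:5]>>COC(=O)OC[CH2:3][O:1][BH2:5]`, the bond to be made is H5-C3 and the bond to be broken is B5-H5. The step drawn here, read from left to right, is a hydride shift from boron to carbon in the Lewis adduct of a borane and a carbonyl compound. The reactant, `[BH3-:5][O+:1]=[CH:3]COC(=O)OC`, is an aldehyde with its carbonyl oxygen O1 bound to a borane boron, B5. As drawn, O1 carries a formal positive charge and B5 a formal negative charge, and B5 bears three hydrogens, H5 among them. C3 is the carbonyl carbon: it bears one hydrogen and a methylene group, and that methylene carbon is joined through oxygen to a methyl carbonate group. The product is `[BH2:5][O:1][CH2:3]COC(=O)OC`. There C3-O1 drops to a single bond, C3 bears two hydrogens, and both formal charges are gone. B5 has two hydrogens and O1 as its three neighbours. The level is B3LYP-D3(BJ)/def2-SVP throughout, and the kind of energy is electronic; the structures are the gas-phase ones throughout, and a solvent model is laid on them in single-point calculations; the zero of every barrier is the reactant at its lowest located minimum. From the gas phase to a conductor-like polarizable continuum model of toluene this step's barrier goes from 15.3 kcal/mol to 16.6 kcal/mol; the shift with the change of medium is +1.3 kcal/mol. Looking at all 257 counted steps of this class, the median of the shifts is +1.5 kcal/mol, and +1.1 kcal/mol to +1.9 kcal/mol is the span of eight in ten; this step belongs to those counted and lies within that span. As for a further step of this class, to get the barrier in the conductor-like model of toluene, add 1.5 kcal/mol to the one in the gas phase; the margin on that is 0.4 kcal/mol, the farthest that the span runs from its median; the margin is as wide as the shift scatters in the class and says nothing of a model's accuracy. Taking this step as the case, 15.3 kcal/mol plus 1.5 kcal/mol is 16.8 kcal/mol, while the conductor-like model of toluene gives 16.6 kcal/mol, and that leaves 0.2 kcal/mol, inside the margin; the barrier in the gas phase, left as it is, lies 1.3 kcal/mol from the value computed in the conductor-like model of toluene.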